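For the step `C/[CH:6]=[CH:2]\Br.Clc1ccc([C:8](=[O:3])[O:9][OH:7])cc1>>C[C@@H:6]1[C@H:2](Br)[O:7]1.Clc1ccc([C:8]([OH:3])=[O:9])cc1`, how high is the barrier and how far along are the bonds at the transition state?

The forecaster saw the structures, the bonds that change, the level and the medium; it saw no number of the calculation, neither an energy nor a length nor a charge. As drawn, from left to right, this step is an epoxidation of an alkene by a peracid (the Prilezhaev reaction). Partner A is `C/[CH:6]=[CH:2]\Br`, which bears C2 and C6, and partner B is `[O:3]=[C:8]([O:9][OH:7])c1ccc(Cl)cc1`, which bears O3, H7, O7, C8 and O9. In partner A, C6 carries the methyl group and C2 carries the bromine. In partner B, O7 is the outer oxygen of the peroxy group: it is bonded to O9 and H7, and O9 is bonded to C8, which also carries O3 as a carbonyl oxygen. As drawn, C6-O7, C2-O7 and H7-O3 form, while O7-H7 and O7-O9 break. The product `C[C@H]1O[C@H]1Br` holds a three-membered ring with a bromine on one ring carbon and a methyl group on the other, and the second product is the acid `O=C(O)c1ccc(Cl)cc1`.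

The forecaster reasoned that the methyl group on C6 would help the double bond act as a nucleophile toward the outer oxygen. It reasoned that the bromine on C2 would make that double bond a poorer nucleophile. It argued that the chlorine on the ring would lower the barrier a little by making the peracid slightly more electrophilic. The forecaster judged the barrier by weighing these three effects against each other.

For the geometry, the forecaster expected long and unequal forming bonds. It expected positive character to develop mainly on the carbon better able to hold it. It reasoned that the methyl group would make C6 that carbon, so that O7 would sit closer to C2 and farther from C6. It expected the proton transfer to lag behind the oxygen transfer, so that O7-H7 would be only slightly stretched. It reasoned that the step would release much energy by trading a weak oxygen-oxygen bond for two carbon-oxygen bonds and a strong carbonyl, though that tally is mistaken: no carbonyl is gained overall, and the alkene's π bond is also lost. It concluded that the transition state would come early on the path, with the forming bonds still long.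

For the energies, the level is ωB97M-V/def2-TZVP//B3LYP-D3(BJ)/def2-SVP in the gas phase, the energies are given in electronic energy and a barrier is counted from the separated molecules, unless something else is named. A first figure is a barrier of 13.8 kcal/mol at B3LYP-D3(BJ)/def2-SVP in the gas phase, in electronic energy, above the separated molecules. The calculation then arrives at a barrier of 24.9 kcal/mol at ωB97M-V/def2-TZVP//B3LYP-D3(BJ)/def2-SVP in the gas phase, in electronic energy, above the separated molecules; the blind forecast of 19.0 kcal/mol for the barrier in electronic energy above the separated molecules at ωB97M-V/def2-TZVP//B3LYP-D3(BJ)/def2-SVP in the gas phase came out 5.9 kcal/mol too low. For the whole step, the computed figure is a reaction energy of -51.3 kcal/mol at ωB97M-V/def2-TZVP//B3LYP-D3(BJ)/def2-SVP in the gas phase, in electronic energy, between the separate, relaxed molecules of the two sides.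

The cost of deforming the partners comes next: the electronic distortion energy of partner B at B3LYP-D3(BJ)/def2-SVP in the gas phase, 28.1 kcal/mol, is larger than that of partner A, 2.3 kcal/mol. Against that cost stands an electronic interaction energy of -16.5 kcal/mol between the two distorted partners at the transition state at B3LYP-D3(BJ)/def2-SVP in the gas phase. Between the frontier orbitals, the gap from the HOMO of partner A to the LUMO of partner B at B3LYP-D3(BJ)/def2-SVP, 4.6 eV, is smaller than the gap from the HOMO of partner B to the LUMO of partner A at B3LYP-D3(BJ)/def2-SVP, 7.3 eV. The bond orders are of Wiberg's kind, in the IAO basis and the charges are IAO charges, at B3LYP-D3(BJ)/def2-SVP. As for the flow of charge, partner A has given up 0.34 e of charge at the transition state.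

The saddle point has a single imaginary frequency of 443i cm-1, and the path has a single stage. Its geometry comes bond by bond. The optimised structure has C6-O7 at 1.96 Å at the transition state; the forecast of 2.15 Å for C6-O7 came out 0.19 Å too long. The hydrogen on the outer oxygen starts from O7-H7 at 0.99 Å at the reactant end of the path. The optimised structure then has O7-H7 at 1.01 Å at the transition state, and the forecast of 1.02 Å for O7-H7 came out 0.01 Å too long, which counts as a hit. The peroxy link starts from O7-O9 at 1.42 Å at the reactant end of the path. The three remaining changing bonds appear in the saddle-point structure with C2-O7 at 2.19 Å at the transition state, H7-O3 at 1.60 Å and O7-O9 at 1.84 Å. The forecast that O7 would sit closer to C2 does not hold: it sits closer to C6.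

Now the bond orders. The bond order of C6-O7 at the transition state, 0.36, is larger than that of C2-O7, 0.26. C6-O7 has made 40% of its change in bond order at the transition state, C2-O7 has made 26% of its change in bond order and O7-O9 has made 49% of its change in bond order. On the hydrogen's side, H7-O3 has made 16% of its change in bond order, and O7-H7 has made 12% of its change in bond order. The several forming and breaking bonds have made 29% of their change in bond order on average. The blind forecast that the transition state would be early holds: this is an early transition state.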